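The reactant `[CH2:1]=[CH:3][O:9][CH2:6]/[CH:7]=[CH:5]\C1OCCO1` is an allyl vinyl ether. The oxygen O9 carries on one side a vinyl group, C3 and the terminal methylene C1, and on the other side the methylene C6. C6 is joined to C7, and C7 is joined by a double bond to C5. C5 in turn bears a ring of five atoms with two oxygens, an acetal. In the product `[CH2:6]=[CH:7][C@@H:5]([CH2:1][CH:3]=[O:9])C1OCCO1` the atom C5 has become a stereocentre that carries the acetal ring, a vinyl group made of C7 and C6, and a chain that ends in an aldehyde. Reading the two structures side by side gives the changes. C1-C5 forms. O9-C6 breaks. C3-O9 rises to a double bond and C6-C7 rises to a double bond. C1-C3 drops to a single bond and C7-C5 drops to a single bond. The reacting atoms close a ring of six atoms at the transition state, and its shape is a chair.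

From the structures alone a forecaster tried to say how this would run. The forecaster reasoned that the acetal ring on C5 would make the arrival of C1 harder, so that the new carbon-carbon bond should be slow to develop. It reasoned that the oxygen would take on carbonyl character as its bond to C6 stretches, and that the allyl part could spread out charge, so that loosening this bond should cost little. The carbon-oxygen bond was therefore expected to change before the carbon-carbon bond. The forecaster thought that trading an ether for a carbonyl group should release much energy, and it concluded that the transition state should be central. A single passage with both bonds changing in one event was expected, hence one stage. For the barrier the forecaster assumed a value usual for a chair rearrangement of an aliphatic allyl vinyl ether with a substituted allyl end.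

Two conventions come before the numbers. For the energies, unless something else is named, an energy here is an electronic energy at B3LYP-D3(BJ)/def2-SVP in the gas phase, and a barrier is counted from the minimum at the reactant end of the path. For the bonds, the charges are IAO charges and the bond orders are of Wiberg's kind, in the IAO basis.

The path is followed from the reactant end, with an eye on the gap between C1 and C5 and on the ether bond at C6. In the calculation, at 1% of the stretch of the path in which the bonds change the electronic energy at B3LYP-D3(BJ)/def2-SVP in the gas phase is 14.1 kcal/mol above the minimum at the reactant end of the path, with C1-C5 at 2.68 Å (bond order 0.04), O9-C6 at 1.47 Å (0.88). The top of the profile comes next, and there the climb amounts to a 26.8 kcal/mol barrier in electronic energy above the minimum at the reactant end of the path at B3LYP-D3(BJ)/def2-SVP in the gas phase. A single-point energy on the same geometry yields a 31.2 kcal/mol barrier in electronic energy above the minimum at the reactant end of the path at ωB97M-V/def2-TZVP//B3LYP-D3(BJ)/def2-SVP in the gas phase. On the height of the climb, the blind forecast of 28.0 kcal/mol for the barrier in electronic energy above the minimum at the reactant end of the path at B3LYP-D3(BJ)/def2-SVP in the gas phase was 1.2 kcal/mol too high, which counts as a hit. Where does the top lie among the bond changes? The transition state lies at 39% of the stretch of the path in which the bonds change. The blind forecast that the transition state would be central holds: judged by how far the bond changes have come, the transition state is central. Beyond the top the same two distances are the ones to watch, and at 77% of the stretch of the path in which the bonds change the electronic energy at B3LYP-D3(BJ)/def2-SVP in the gas phase is 10.9 kcal/mol above the minimum at the reactant end of the path, with C1-C5 at 1.91 Å (bond order 0.75), O9-C6 at 2.26 Å (0.10). As to the form of the profile, the blind forecast that the path would run in one stage holds: the path runs in one stage. Now the sequence of the two bonds. The forecast that O9-C6 would change before C1-C5 along the path has the numbers leaning in its favour: the bond orders beyond the top put O9-C6 ahead, though the lead is not large enough on every measure for a firm call.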